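`COC(=O)c1ccc([C:4]2=[CH:8][CH2:7][CH:1]=[CH:6][CH2:10]2)cc1>>COC(=O)c1ccc(-[c:4]2[cH:8][cH:7][cH:1][cH:6][cH:10]2)cc1.[H][H]`

`F[C:4]1=[CH:8][CH2:7][CH:1]=[CH:6][CH2:10]1>>F[c:4]1[cH:8][cH:7][cH:1][cH:6][cH:10]1.[H][H]`

The two reactions drawn here belong to one class: read from left to right, each is a loss of dihydrogen from a cyclohexa-1,4-diene to an arene.

The single change between the two structures is the group on C4: the 4-(methoxycarbonyl)phenyl member carries there a benzene ring, joined through one ring carbon and bearing a methyl ester at the opposite ring carbon, and the fluoro member carries there a fluorine atom. The rest of the drawing is shared. Each reactant has a six-membered carbon ring with two ring double bonds and two ring methylene groups set opposite each other. Going round the ring, C4 is double-bonded to C8, C8 is joined to C7, C7 to C1, C1 is double-bonded to C6, C6 is joined to C10, and C10 is joined back to C4. C7 bears H7 and a second hydrogen; C10 bears H10 and a second hydrogen. In both members H7-C7 breaks, C10-H10 breaks and H7-H10 forms, and the two hydrogens leave as dihydrogen. The changed group stands on C4, a ring alkene carbon that holds none of these three bonds. C4 is next to C10 and two ring bonds away from C7. In each product the six ring carbons make up an arene ring, with the group still on C4. The 4-(methoxycarbonyl)phenyl member gives a biphenyl with the methyl ester at the ring carbon opposite the link between the rings, and the fluoro member gives fluorobenzene.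

For either member a barrier is the height above the reactant at its lowest located minimum; two barriers that lie 1.0 kcal/mol or less apart count as too close to call; the barriers are told in electronic energy, all of them at B3LYP-D3(BJ)/def2-SVP; no structure is optimised anew in the solvent model: the geometries are the gas-phase ones.

For the 4-(methoxycarbonyl)phenyl member the barrier in the gas phase is 46.2 kcal/mol, for the fluoro member it is 50.2 kcal/mol; the 4-(methoxycarbonyl)phenyl member's is the lower by 4.0 kcal/mol.

In a conductor-like polarizable continuum model of acetonitrile, the 4-(methoxycarbonyl)phenyl member has a barrier of 45.9 kcal/mol and the fluoro member one of 50.0 kcal/mol: the two lie 4.1 kcal/mol apart, and the 4-(methoxycarbonyl)phenyl member has the lower barrier.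

From the gas phase to the conductor-like model of acetonitrile the 4-(methoxycarbonyl)phenyl member's barrier moves by -0.3 kcal/mol and the fluoro member's by -0.2 kcal/mol; taken as the fluoro member's barrier less the 4-(methoxycarbonyl)phenyl member's, the gap is +4.0 kcal/mol in the gas phase and +4.1 kcal/mol in the conductor-like model of acetonitrile, a move of 0.1 kcal/mol.

Taking the counted pairs of the class together, 107 pairs of 71 reactions, a gap moves by 0.1 kcal/mol in the median where a barrier moves by 0.3 kcal/mol (sizes alone), and by 0.2 kcal/mol or less in eight pairs of ten; of the 45 pairs whose gap is called in the gas phase, the order is kept in the conductor-like model of acetonitrile by 44, turned round by none and too close to call for 1; this pair is one of those counted.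

Should a further pair of this class come up, the gap in the gas phase stands for the gap in the conductor-like model of acetonitrile, give or take 0.2 kcal/mol in eight cases of ten; the barriers themselves move at least twice as far: 0.3 kcal/mol in the median against 0.1 kcal/mol; how true the continuum model is lies outside these numbers.

Here the gap moves by 0.1 kcal/mol and so lies within the 0.2 kcal/mol that eight of ten keep; the 4-(methoxycarbonyl)phenyl member has the lower barrier in the gas phase and in the conductor-like model of acetonitrile alike: the order holds.

How often such an estimate holds was counted on some computed cases of the class; for further cases it may hold less often.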